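Which bonds have to be made and broken in `CCC[C:6](=[O:1])/[CH:9]=[CH:7]\[O:8][Si:4](C)(C)C>>CCC/[C:6]([O:1][Si:4](C)(C)C)=[CH:9]/[CH:7]=[O:8]`? O1-Si4 has to form and O8-Si4 has to break. The step drawn here, read from left to right, is a 1,5-shift of a silyl group between the two oxygens of a silyl enol ether of a 1,3-dicarbonyl compound.

What do you have in the reactant? Read it along the chain from the left. A propyl chain sits on C6, and C6 carries O1 as a ketone oxygen. C6 is also bonded to C9, a carbon with one hydrogen. C9 is doubly bonded to C7, which also has one hydrogen. C7 holds O8, O8 holds Si4, and Si4 bears three methyl groups. As drawn, C6 and O8 stand on the same side of the C9-C7 double bond. How far apart are the two oxygens? Three carbons lie between them, C6, C9 and C7, so you can trace a path from O1 through those carbons to O8.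

What happens to the bonds along that path? O1-C6 drops to a single bond. C6-C9 rises to a double bond. C9-C7 drops to a single bond. C7-O8 rises to a double bond. You now have two bonds that are made or broken at silicon and four that change order in the carbon and oxygen framework.

What is new in the product, `CCC/[C:6](=[CH:9]/[CH:7]=[O:8])[O:1][Si:4](C)(C)C`? O8 is now an aldehyde oxygen on C7, which keeps its hydrogen. C6 bears the propyl chain and O1, and O1 bears Si4 with its three methyl groups. As drawn, O1 and C7 stand on the same side of the C6-C9 double bond.

Barriers from the reactant at its lowest located minimum, in electronic energy, in the gas phase, on geometries optimised at B3LYP-D3(BJ)/def2-SVP. At B3LYP/def2-SVP this step's barrier is 12.3 kcal/mol, at B3LYP-D3(BJ)/def2-SVP 10.8 kcal/mol: a move by -1.5 kcal/mol. Over 96 steps of the class, computed alike, that change has a median of -0.3 kcal/mol; its middle eight tenths run from -0.8 kcal/mol to +0.4 kcal/mol: this step lies under the lower end of that span. The class's median move, -0.3 kcal/mol, is small: what counts on a next step of this class computed alike is the allowance: the barrier at B3LYP/def2-SVP with the median added came within 0.7 kcal/mol of the barrier at B3LYP-D3(BJ)/def2-SVP in eight of ten or more of these steps. On this step itself 12.3 kcal/mol with the median added gives 12.0 kcal/mol, 1.2 kcal/mol from the 10.8 kcal/mol at B3LYP-D3(BJ)/def2-SVP: outside that allowance; with nothing added the two barriers lie 1.5 kcal/mol apart; this step is itself among the 96 steps counted.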